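`C[C:4](C)=[O+:3][O-:9].Fc1cccc(C[NH2:7])c1`

You have three bonds to watch in this reaction, C4-N7 and O9-H7 to make and N7-H7 to break: `C[C:4](C)=[O+:3][O-:9].Fc1cccc(C[NH2:7])c1>>C[C:4](C)([O:3][OH:9])[NH:7]Cc1cccc(F)c1`. The step drawn here, read from left to right, is an addition of an N-H bond across a carbonyl oxide.

What are you looking at on the left? One molecule is `C[C:4](C)=[O+:3][O-:9]`, a chain of C4, O3 and O9. C4 is double-bonded to O3 and carries two methyl groups. O3 bears a formal positive charge, and O9 bears a formal negative charge. The other molecule is the amine `Fc1cccc(C[NH2:7])c1`. Its N7 holds two hydrogens, H7 among them, and a methylene group attached to a benzene ring. That ring carries a fluorine, with one ring carbon between the fluorine-bearing carbon and the carbon that holds the methylene group.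

And what do you find on the right? You find a single neutral molecule, `C[C:4](C)([O:3][OH:9])[NH:7]Cc1cccc(F)c1`. The new bond C4-N7 joins the two molecules, and C4-O3 drops to a single bond. C4 now carries four groups: the two methyl groups, O3 and N7. Where does H7 go? It passes from N7 to O9, giving a hydroperoxide group on C4. In the product, N7 bears C4, the methylene group and one hydrogen.

Both levels are run on one set of geometries, from B3LYP-D3(BJ)/def2-SVP; all energies are electronic energies in the gas phase; reaction energies are differences between the separate, relaxed molecules of the two sides. This step's reaction energy is -36.0 kcal/mol at B3LYP/def2-SVP and -44.6 kcal/mol at B3LYP-D3(BJ)/def2-SVP; that is a shift of -8.6 kcal/mol. For this class (41 counted steps), the median shift is -6.8 kcal/mol, with eight of ten between -8.6 kcal/mol and -5.0 kcal/mol; among those counted, this step lies at the lower end of that span. For a further step of this class, the estimate of the reaction energy at B3LYP-D3(BJ)/def2-SVP is the value at B3LYP/def2-SVP less 6.8 kcal/mol, with a margin of 1.8 kcal/mol, that span's farthest reach from its median; the margin tells how well the one level can stand in for the other in this class, not how accurate either is. Applied to this step, the rule turns -36.0 kcal/mol into -42.8 kcal/mol (less 6.8 kcal/mol), where B3LYP-D3(BJ)/def2-SVP gives -44.6 kcal/mol, a gap of 1.8 kcal/mol, inside the margin; without the median shift the two values lie 8.6 kcal/mol apart.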